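Trust nothing yet but the drawing. The step is `COC[C:8]1([C:1](=[O:2])[N-:3][Br:6])CCC1>>COC[C:8]1([N:3]=[C:1]=[O:2])CCC1.[Br-:6]`. On the left, C8 carries a methoxymethyl group and two ring methylene groups, and it also holds the carbonyl carbon C1. The carbon ring in the drawing has four members. C1 bears O2 as its carbonyl oxygen and N3 as its other neighbour. N3 carries the formal negative charge and also Br6. On the right, N3 sits on C8, C1 stands between N3 and O2 as the middle carbon of the isocyanate, and Br6 is a free bromide ion with the negative charge. The methoxymethyl group and the ring stay on C8 on both sides, drawn unchanged. Reading the two sides against each other, C8-N3 forms, C8-C1 breaks and N3-Br6 breaks. C1-N3 rises to a double bond.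

The step drawn here, read from left to right, is a Hofmann rearrangement of an N-haloamide anion to an isocyanate and a halide ion.

The drawing stops there. Open still: where the transition state lies, how high it stands, and whether the bonds change together or one after the other. Every answer below comes from the calculation. Unless the sentence names something else, read every energy as electronic energy at B3LYP-D3(BJ)/ma-def2-SVP (with p functions on hydrogen) in a conductor-like polarizable continuum model of water and every barrier as measured from the minimum at the reactant end of the path; the geometries were optimised in that medium too. By bond order is meant the Wiberg bond order in the IAO basis.

C8 has to give up C1 and take N3, and N3 has to give up Br6. Where on the path is the transition state? The transition state is reached at 37% of the stretch of the path in which the bonds change. What do C8-N3, C8-C1 and N3-Br6 look like there? 37% of the way along the stretch of the path in which the bonds change, the electronic energy at B3LYP-D3(BJ)/ma-def2-SVP (with p functions on hydrogen) in a conductor-like polarizable continuum model of water lies 15.0 kcal/mol above the minimum at the reactant end of the path; C8-N3 measures 2.14 Å (bond order 0.24), C8-C1 measures 1.75 Å (0.54), N3-Br6 measures 2.57 Å (0.31). Does that make the transition state early or late? Early or late is judged here by the bond orders: on average the three forming and breaking bonds have come 43% of their way at the transition state (early under 40%, late over 60%), which makes it central; the place on the way, in per cent of the stretch, is a second measure.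

How high is that climb? It comes out as a 15.0 kcal/mol barrier at B3LYP-D3(BJ)/ma-def2-SVP (with p functions on hydrogen) in a conductor-like polarizable continuum model of water, in electronic energy, above the minimum at the reactant end of the path. Beside it stands an 18.9 kcal/mol barrier at ωB97M-V/def2-TZVP//B3LYP-D3(BJ)/ma-def2-SVP (with p functions on hydrogen) in a conductor-like polarizable continuum model of water, in electronic energy, above the minimum at the reactant end of the path.

Does C8-N3 change together with the other two, or one after the other? Along the path N3-Br6 changes before C8-N3, and along the path C8-C1 changes before C8-N3. Along the path the bonds change in one stage.

One more check on the atoms at C8. Has C1 let go of C8, and has N3 taken its place? 74% of the way along the stretch of the path in which the bonds change, the electronic energy at B3LYP-D3(BJ)/ma-def2-SVP (with p functions on hydrogen) in a conductor-like polarizable continuum model of water lies 12.7 kcal/mol below the minimum at the reactant end of the path; C8-N3 measures 1.69 Å (bond order 0.70), C8-C1 measures 2.06 Å (0.12), N3-Br6 measures 3.01 Å (0.01). The path goes on beyond the point at 74% of that stretch: the energy there is still 31.9 kcal/mol above the minimum at the product end of the path. The calculation gives a reaction energy of -44.6 kcal/mol at B3LYP-D3(BJ)/ma-def2-SVP (with p functions on hydrogen) in a conductor-like polarizable continuum model of water, in electronic energy, between the minima at the two ends of the path.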